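`Cl[Si:9]Cl.Clc1cccc([SiH3:1])c1`

Question: for the step drawn below, what barrier and what reaction energy does each level of theory give on a shared set of optimised structures, and how far does each barrier lie from the barrier at the level of those structures?

Answer: Si9 carries two chlorine atoms and no hydrogen, and as drawn it has just these two bonds. Si1 carries a benzene ring and three hydrogens, one of them named H1, and the ring has a chlorine atom meta to Si1. The reaction as drawn is `Cl[Si:9]Cl.Clc1cccc([SiH3:1])c1>>Clc1cccc([SiH2:1][SiH:9](Cl)Cl)c1`. On the right, Si9 has four bonds: two to chlorine, one to Si1 and one to the former H1. Si1 keeps its ring and two of its hydrogens. The bond Si9-Si1 forms, the bond Si9-H1 forms, and the bond Si1-H1 breaks. The step drawn here, read from left to right, is an insertion of a silylene into the Si-H bond of a hydrosilane.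

The saddle point and the minima on both sides were optimised at B3LYP-D3(BJ)/def2-SVP, and each further level named below is a single point on those geometries. Two questions are open. How high is the barrier at each level? And what energy separates the two ends of the path?

For the energies, here the level is B3LYP-D3(BJ)/def2-SVP in the gas phase, energies are told in electronic energy and a barrier is measured from the complex of the two partners, save where something else is named. The reference for everything that comes next is a barrier that comes to 25.0 kcal/mol above the complex of the two partners, in electronic energy at B3LYP-D3(BJ)/def2-SVP in the gas phase. The first single point gives a barrier that comes to 20.3 kcal/mol above the complex of the two partners, in electronic energy at B3LYP/6-31G(d)//B3LYP-D3(BJ)/def2-SVP in the gas phase. The second yields a barrier that comes to 21.7 kcal/mol above the complex of the two partners, in electronic energy at B3LYP/def2-SVP//B3LYP-D3(BJ)/def2-SVP in the gas phase. The third returns a barrier that comes to 21.7 kcal/mol above the complex of the two partners, in electronic energy at B3LYP-D3(BJ)/def2-TZVP//B3LYP-D3(BJ)/def2-SVP in the gas phase. The fourth, with a different functional in its name, gives a barrier that comes to 15.2 kcal/mol above the complex of the two partners, in electronic energy at PBE0-D3(BJ)/def2-TZVP//B3LYP-D3(BJ)/def2-SVP in the gas phase.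

Now the two ends of the path, taken in the same order. The geometries' own level gives a -25.9 kcal/mol reaction energy between the minima at the two ends of the path, in electronic energy at B3LYP-D3(BJ)/def2-SVP in the gas phase. The first single point gives a -30.4 kcal/mol reaction energy between the minima at the two ends of the path, in electronic energy at B3LYP/6-31G(d)//B3LYP-D3(BJ)/def2-SVP in the gas phase. The second yields a -28.6 kcal/mol reaction energy between the minima at the two ends of the path, in electronic energy at B3LYP/def2-SVP//B3LYP-D3(BJ)/def2-SVP in the gas phase. The third returns a -27.0 kcal/mol reaction energy between the minima at the two ends of the path, in electronic energy at B3LYP-D3(BJ)/def2-TZVP//B3LYP-D3(BJ)/def2-SVP in the gas phase. The fourth gives a -32.4 kcal/mol reaction energy between the minima at the two ends of the path, in electronic energy at PBE0-D3(BJ)/def2-TZVP//B3LYP-D3(BJ)/def2-SVP in the gas phase.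

How far, then, does each single-point barrier lie from the reference? First, with B3LYP-D3(BJ)/def2-SVP as the reference, B3LYP/6-31G(d)//B3LYP-D3(BJ)/def2-SVP gives a barrier, counted from the complex of the two partners, that is 4.7 kcal/mol lower, in electronic energy in the gas phase. Second, with B3LYP-D3(BJ)/def2-SVP as the reference, B3LYP/def2-SVP//B3LYP-D3(BJ)/def2-SVP gives a barrier, counted from the complex of the two partners, that is 3.3 kcal/mol lower, in electronic energy in the gas phase. Third, with B3LYP-D3(BJ)/def2-SVP as the reference, B3LYP-D3(BJ)/def2-TZVP//B3LYP-D3(BJ)/def2-SVP gives a barrier, counted from the complex of the two partners, that is 3.3 kcal/mol lower, in electronic energy in the gas phase. Fourth, with B3LYP-D3(BJ)/def2-SVP as the reference, PBE0-D3(BJ)/def2-TZVP//B3LYP-D3(BJ)/def2-SVP gives a barrier, counted from the complex of the two partners, that is 9.8 kcal/mol lower, in electronic energy in the gas phase.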